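`C[C:4](=[O:3])/[CH:1]=[CH:7]/N`

C7-O3, C1-C7, C4-C1 and C4-O3 are the bonds to be made or changed in `C[C:4](=[O:3])/[CH:1]=[CH:7]/N>>C[C:4]1=[CH:1][CH:7](N)[O:3]1`. The steps classed with this one are steps that start from one molecule, taken from a public data set and computed anew; they share one pattern of bonds with it: a carbon-oxygen bond forms, a carbon-carbon single bond becomes a double bond, a carbon-carbon double bond becomes a single bond and a carbon-oxygen double bond becomes a single bond. The sorting looks at the changing bonds and at which of them share an atom, at nothing beyond in the molecule; the members hold up to 9 non-hydrogen atoms.

What does the reactant hold at these atoms? It is an open chain of four carbon atoms with a ketone group inside it and an amino group at one end. C4 is the carbonyl carbon: it bears the methyl group, a double bond to O3 and a single bond to C1. O3 is bonded to C4 alone. C1 bears one hydrogen and a double bond to C7. C7 bears one hydrogen and the amino group, and the drawing places C4 and the amino group trans across that double bond.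

Which changes does the step make? One bond forms and none breaks. C7-O3 forms, C1-C7 drops to a single bond, C4-C1 rises to a double bond, and C4-O3 drops to a single bond.

What is new in the product? It holds a ring of four atoms. O3 is now an ether oxygen of that ring, bonded to two carbons, and the carbonyl group is gone. C7 now bears the amino group, one hydrogen and O3, while C4 bears the methyl group, O3 and the double bond to C1.

What do the reacting atoms make at the saddle point? There they form a ring of four atoms.

Counted from the minimum at the reactant end of the path: electronic energies, gas phase, geometries from B3LYP-D3(BJ)/def2-SVP throughout.

This step's barrier reads 37.7 kcal/mol at B3LYP-D3(BJ)/def2-SVP and 35.4 kcal/mol at ωB97M-V/def2-TZVP, a move by -2.3 kcal/mol. The class's own record, 123 steps computed alike: a median move of -2.1 kcal/mol, eight of ten from -4.3 kcal/mol to -0.6 kcal/mol: this step lies inside that span.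

Here the allowance outweighs the class's median move, -2.1 kcal/mol; for a next step computed alike expect the barrier at ωB97M-V/def2-TZVP within 2.2 kcal/mol of its barrier at B3LYP-D3(BJ)/def2-SVP plus the class's median: in the class itself that held for eight of ten or more of the steps. 2.3 kcal/mol is this step's miss with nothing added, 0.2 kcal/mol its miss with the median added (37.7 kcal/mol gives 35.6 kcal/mol, against 35.4 kcal/mol at ωB97M-V/def2-TZVP); the second is within the allowance. This step is itself among the 123 steps counted.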